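Notes to self on the fork from `C[C:5]1=[C:8](C)[NH:2][C@H:1](C)[C:6]1=[O:7]`. Read the drawing before anything else. The ring has five atoms. C1 carries a methyl group and a hydrogen and is bonded to N2 and to the carbonyl carbon C6. C8 carries a methyl group and is bonded to N2 and to C5. C5 carries a methyl group too and is bonded to C6, which bears O7.

Both channels change the same drawn bonds. C1-C6 breaks and C1-C8 forms. C8-C5 drops to a single bond and C6-C5 rises to a double bond. In the product C1, N2 and C8 make a three-membered ring, and C5, C6 and O7 make a ketene group that hangs from C8. Channel 1 gives `C[C:5](=[C:6]=[O:7])[C@:8]1(C)[NH:2][C@@H:1]1C` and channel 2 gives `C[C:5](=[C:6]=O)[C@@:8]1(C)N[C@@H:1]1C`. The two products differ in the configuration drawn at C8 and in nothing else. The reacting atoms form a ring of four atoms at each saddle point.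

What would one guess from the drawings alone? The forecaster pictured C1 bridging both ends of the unit made of C8, C5 and C6. It reasoned that one group on C1 would point over that unit and the other away from it. The forecaster argued that a methyl group over the C5 side should cost more than a hydrogen there. The forecaster judged that the outward methyl group would give the product of channel 1. The forecaster expected that channel 1 would have the lower barrier, and it thought that one contact of methyl against hydrogen should open only a small gap.

Now the geometries. For channel 1 the calculation gives lengths of 1.98 Å for C1-C8 and 2.41 Å for C1-C6 at the transition state of channel 1. For channel 2 it gives lengths of 1.91 Å for C1-C8 and 2.21 Å for C1-C6 at the transition state of channel 2. Before anything on how far bonds have changed, a convention: the bond orders are of Wiberg's kind, in the IAO basis and the charges are IAO charges, at B3LYP-D3(BJ)/def2-SVP on the data set's geometries. On the two changing bonds of channel 1: C1-C6 is further along than C1-C8 at the transition state of channel 1. On the position of the saddle points: the transition state is late in both channels. Charges side by side: the two channels are about the same in the charge on C1 and the charge on C6, all at the transition state, and for C8 the calculation finds that the charge on C8 at the transition state of channel 2, 0.23 e, is more positive than that at the transition state of channel 1, 0.20 e.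

Energies next, with the convention stated once: energies are given in electronic energy at B3LYP-D3/TZVP in the gas phase, unless something else is named, and a barrier is counted from the reactant as the data set optimised it on its own. The energies are the RGD1 data set's own, at B3LYP-D3/TZVP; the set assigned each saddle point to its reaction with a trained classifier and reports no path followed from any of them at a DFT level; bond orders and charges are ours, at B3LYP-D3(BJ)/def2-SVP on the data set's geometries. On which barrier is which: the blind forecast that channel 1 would have the lower barrier holds: the barrier in electronic energy at B3LYP-D3/TZVP in the gas phase (above the reactant as the data set optimised it on its own) on channel 1, 85.5 kcal/mol, is lower than that on channel 2, 88.0 kcal/mol. The calculation finds that the barrier in electronic energy at B3LYP-D3/TZVP in the gas phase (above the reactant as the data set optimised it on its own) of channel 2 lies 2.5 kcal/mol above that of channel 1. On the size of the gap: the blind forecast of 2.5 kcal/mol for the gap by which channel 1 would lie below the other, both barriers taken in electronic energy at B3LYP-D3/TZVP in the gas phase (above the reactant as the data set optimised it on its own), came out exactly right, which counts as a hit. By the calculation, channel 1 is favoured over channel 2, of the channels that the data set holds from this reactant. For the product sides the calculation finds that the reaction energy in electronic energy at B3LYP-D3/TZVP in the gas phase (between the molecules of the two sides, each as the data set optimised it on its own) on channel 2, 45.5 kcal/mol, is higher than that on channel 1, 43.8 kcal/mol.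

Which C1-C8 distance at the transition state goes with the lower barrier? In this pair the lower barrier in electronic energy at B3LYP-D3/TZVP in the gas phase goes with the longer C1-C8 distance at the transition state.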